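`N#C[C:9]([CH:1]=[CH2:8])=[CH2:4].O=[N+]([O-])[CH:6]=[CH2:7]`

Let us start with the ring of atoms in which the bonds change: C8, C1, C9, C4, C6 and C7, six reacting atoms that close up at the saddle point, in the exo arrangement. On the board we have the diene `N#C[C:9]([CH:1]=[CH2:8])=[CH2:4]`, with its cyano group on C9, and the alkene `O=[N+]([O-])[CH:6]=[CH2:7]`, with its nitro group on C6. We read the changes off the drawing. C8-C7 forms and C4-C6 forms. C8-C1 drops to a single bond, and C9-C4 drops to a single bond as well. C7-C6 drops to a single bond. C1-C9 rises to a double bond. What we draw at the end is `N#C[C:9]1=[CH:1][CH2:8][CH2:7][C@H:6]([N+](=O)[O-])[CH2:4]1`, a cyclohexene carrying the nitro group on C6.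

The saddle point and the minima on both sides were optimised at B3LYP-D3(BJ)/def2-SVP; every other level enters as a single point on those geometries. Now we need a convention for the energies: barriers are counted from the separated molecules; unless something else is named they are given in electronic energy, in the gas phase, at B3LYP-D3(BJ)/def2-SVP.

What does each other level do to the barrier of this step? How high does the barrier stand at each of them? We voice nothing ahead of the numbers and take the levels by their names.

We keep the geometry's own functional and take the other basis set: in electronic energy in the gas phase, the change from B3LYP-D3(BJ)/def2-SVP to B3LYP-D3(BJ)/def2-TZVP//B3LYP-D3(BJ)/def2-SVP raises the barrier, counted from the separated molecules, by 3.6 kcal/mol. Next on our list, in electronic energy in the gas phase, the change from B3LYP-D3(BJ)/def2-SVP to M06-2X/def2-TZVP//B3LYP-D3(BJ)/def2-SVP raises the barrier, counted from the separated molecules, by 5.6 kcal/mol. Then comes the pair that shares a functional. For the one with the geometry's basis set, in electronic energy in the gas phase, the change from B3LYP-D3(BJ)/def2-SVP to PBE0-D3(BJ)/def2-SVP//B3LYP-D3(BJ)/def2-SVP lowers the barrier, counted from the separated molecules, by 1.7 kcal/mol. For its partner, in electronic energy in the gas phase, the change from B3LYP-D3(BJ)/def2-SVP to PBE0-D3(BJ)/def2-TZVP//B3LYP-D3(BJ)/def2-SVP moves the barrier, counted from the separated molecules, by 0.9 kcal/mol, which counts as about the same. At the end of the list, in electronic energy in the gas phase, the change from B3LYP-D3(BJ)/def2-SVP to ωB97X-D/def2-TZVP//B3LYP-D3(BJ)/def2-SVP raises the barrier, counted from the separated molecules, by 7.6 kcal/mol.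

With the shifts on the board we write the barriers themselves beside them, in the same order of levels: on the geometries optimised at B3LYP-D3(BJ)/def2-SVP, the saddle point's and those of the minima on both sides, the barrier in electronic energy above the separated molecules in the gas phase comes to 9.0 kcal/mol at B3LYP-D3(BJ)/def2-SVP, 12.7 kcal/mol at B3LYP-D3(BJ)/def2-TZVP, 14.6 kcal/mol at M06-2X/def2-TZVP, 7.3 kcal/mol at PBE0-D3(BJ)/def2-SVP, 9.9 kcal/mol at PBE0-D3(BJ)/def2-TZVP and 16.6 kcal/mol at ωB97X-D/def2-TZVP.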